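A: How close do the two reacting carbons come at the transition state of this step, and how high is its barrier? Here is the reaction as drawn: `c1(cc([C:5](c2c3ccc(cc3[nH]c2)OC)=[CH2:6])c2ccccc2n1)C.[C:8](C)(C)C>>c1c([C:5]([CH2:6][C:8](C)(C)C)c2c[nH]c3cc(OC)ccc32)c2c(cccc2)nc1C`

B: Which bonds have to change?

A: The change drawn is an addition of a carbon radical to the methylene carbon of a vinyl arene.

A: One new bond forms, C6-C8. C6 is the methylene carbon, doubly bonded to C5, and in the product C6-C5 becomes a single bond.

B: What sits on the reacting atoms?

A: C8 is the radical centre of the tert-butyl radical and carries three methyl groups. C6 carries two hydrogens. C5 carries two ring systems: an indole with a methoxy group and a quinoline with a methyl group. In the product the radical centre is C5.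

B: So the structures leave two questions about geometry. How far apart are C6 and C8 in the transition state, and what length does C6-C5 take there?

A: The new bond comes out with a C6-C8 length of 2.36 Å at the saddle point, next to C6-C8 at 1.55 Å at the path's product end. For the other bond, the calculation gives C6-C5 at 1.33 Å at the reactant end of the path, then C6-C5 at 1.36 Å at the saddle, and C6-C5 at 1.50 Å at the path's end.

B: And the energies? How high is the barrier?

A: One convention covers what comes now: the measure is gas-phase free energy (low modes after Grimme, 1 atm and 298 K), from the complex of both partners. Behind both geometries and energies stands a neural network potential, OrbMol v2. This addition has a barrier of 5.3 kcal/mol. The barrier starts from a single conformer and arrangement of the partners, and a lower one is not ruled out.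

B: And what is the energy of the product side?

A: The step comes out with a reaction energy of -26.3 kcal/mol between the minima at either end. The potential imitates ωB97M-V with def2-TZVPD.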